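How high is the barrier for `c1cc(Cl)ccc1-c1csc(N(C[C:3]#[CH:7])N=C2CCCC2)n1.[N-:6]=[N+:9]=[N:8]c1ccc(cc1)OC>>[n:8]1([n:9][n:6][c:3]([cH:7]1)CN(c1scc(n1)-c1ccc(Cl)cc1)N=C1CCCC1)-c1ccc(OC)cc1`, and how long are the two new bonds at the saddle point?

The forecaster's first thought was that neither partner should be strongly activated. The forecaster was shown the structures, the bonds that change, the method and what was asked, and no number. Hold on to that thought while we read the drawing together.

The drawing shows a cycloaddition of an azide to a terminal alkyne that gives the 1,4-triazole. In the substrate, C7 is the terminal alkyne carbon, which bears the hydrogen, and C3 is the internal alkyne carbon, which is joined to a methylene group. In the anisyl azide, N8 carries the methoxyphenyl ring, N9 is the central nitrogen and N6 is the terminal one. Two new bonds form, C7-N8 and C3-N6. The ring of the product is built from C7, C3, N6, N9 and N8. The product holds a five-membered triazole ring, and the chlorophenyl group and the thiazole stand outside it.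

Back to the forecaster now, with the barrier as the question. The forecaster judged the alkyne to be unconjugated and only mildly affected by the methylene group with its amino substituent. The forecaster reasoned that the methoxy group would enrich the azide somewhat, and that this would do little for an alkyne it regarded as a poor acceptor. It reasoned that the main cost would be the distortion of the bent azide and of the alkyne. It also expected dispersion contact between the anisyl ring and the large thiazolyl hydrazone part to lower the apparent barrier somewhat.

The two new bonds came next in its thinking. The forecaster reasoned that the terminal nitrogen N6 was unhindered, and that its bond to C3 should be the shorter of the two at the transition state. The forecaster thought the aryl group on N8 would have to twist and rehybridise, so it expected C7-N8 to be the longer bond despite the open terminal carbon.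

Those are the expectations. Now to the calculation.

A neural network potential named OrbMol v2 yielded energies and geometries. The potential was trained to match ωB97M-V/def2-TZVPD. Geometries and energies both carry a correction from a small network trained on similar steps at the potential's target DFT level. Barriers count from the separate molecules, in gas-phase electronic energy.

The whole step comes with an energy of reaction of -74.8 kcal/mol between the isolated, relaxed molecules of the two sides. For your first question, the calculation arrives at an 18.9 kcal/mol barrier. The blind guess of 16.0 kcal/mol for the barrier turned out 2.9 kcal/mol too low. The barrier is that of one initial conformer.

Let us turn to the bonds. GFN2-xTB gave both the charges and the Wiberg bond orders. The alkyne and azide units show a bond order of 2.58 for C7-C3 in the transition state, a bond order of 2.08 for N9-N6 and a bond order of 1.44 for N8-N9. The two new bonds carry a bond order of 0.25 for C7-N8 and a bond order of 0.27 for C3-N6. The triazole ring has a C7-N8 separation of 1.35 Å at the path's end and C3-N6 measuring 1.36 Å at the product end of the path.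

Now your second question. The optimised structure shows C7-N8 at 2.14 Å at the saddle. The guess of 2.22 Å for C7-N8 turned out 0.08 Å too long. The other new bond shows C3-N6 measuring 2.14 Å at the saddle point. The guess of 2.12 Å for C3-N6 ended up 0.02 Å too short.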